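Note to self, start from the drawing: `OCC#[C:9][C:3]#[N:5]>>OCC#[C:9][N+:5]#[C-:3]`. On C9 sits the cyano group, with C3 bonded to C9 and N5 as the terminal atom, and C9 is one end of a carbon-carbon triple bond whose other carbon carries a hydroxymethyl group. Sorted by what happens to the bonds, this step stands with steps that start from one molecule, from two public data sets, recomputed alike, in which likewise a carbon-nitrogen bond forms and a carbon-carbon bond breaks. For the class it counts which bonds change and which of them share an atom, nothing else in the molecule; no member has more than 10 non-hydrogen atoms. The reactant is a neutral alkynyl nitrile with a chain of four carbons: the hydroxyl group on the methylene carbon, then the alkyne, then the cyano group. As drawn, C9 has two neighbours, the other alkyne carbon and C3, and C3 has two as well, C9 and N5. The step changes which end of the cyano group is attached to C9: C9-C3 breaks and C9-N5 forms. At the saddle point, C9, C3 and N5 form a ring of three atoms. The product is the isocyanide: the new C9-N5 bond places N5 between C9 and C3 with a formal positive charge, and C3 is now the terminal atom with a formal negative charge, bearing nothing beyond N5. The geometries come from B3LYP-D3(BJ)/def2-SVP; the barriers, electronic energies in the gas phase, count from the minimum at the reactant end of the path. This step's barrier reads 66.8 kcal/mol at B3LYP/def2-SVP and 66.7 kcal/mol at B3LYP-D3(BJ)/def2-SVP, a move by -0.1 kcal/mol. Among the 297 steps of its class computed alike the median move is -0.3 kcal/mol; between -1.0 kcal/mol and +0.4 kcal/mol lie eight of ten: this step lies inside that span. In the median the class hardly moves, by -0.3 kcal/mol: what matters is the allowance; what carries over to a next step computed alike is the barrier at B3LYP/def2-SVP plus the class's median, with an allowance of 0.7 kcal/mol, as an estimate of the barrier at B3LYP-D3(BJ)/def2-SVP: of the steps counted, eight of ten or more bear that out. This step's own two misses: 0.1 kcal/mol with nothing added, 0.2 kcal/mol with the median added (66.5 kcal/mol against 66.7 kcal/mol); the second is within the allowance; here the barrier at B3LYP/def2-SVP taken as it is lies nearer than the sum. This step is one of the 297 steps counted.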